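The forecaster could see the drawn structures of this step and the bonds that change, and it could see the level and the medium; it could see no number of the calculation.

What was drawn? The step is `CCC(C)(C)[C:8]#[CH:9].Cl[B:5](Cl)[Cl:7]>>CCC(C)(C)/[C:8](=[CH:9]/[Cl:7])[B:5](Cl)Cl`. The step drawn here, read from left to right, is a haloboration of an alkyne, boron and the halogen adding to one side over four centres. Partner A is `[CH:9]#[C:8]C(C)(C)CC`, which bears C8 and C9, and partner B is `Cl[B:5](Cl)[Cl:7]`, which bears B5 and Cl7.

Which atoms take part? In the alkyne, C8 carries a quaternary carbon with two methyl groups and an ethyl group, and C9 is the terminal carbon with its hydrogen. In the boron compound, B5 carries three chlorines, and Cl7 is the one that moves. Read across the arrow, C8-B5 forms, C9-Cl7 forms and B5-Cl7 breaks. The product has two chlorines left on B5 and a double bond between C8 and C9.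

What would one expect from these structures alone? The forecaster pictured a single transition state with the four reacting atoms in one ring. The forecaster thought of the boron as a strong electrophile and of the alkyne as electron rich. The forecaster reasoned that the Lewis acidity of the boron and the ease of chloride transfer should keep the barrier above the complex accessible. The forecaster judged that the transition state should stand roughly midway along the reaction coordinate. The forecaster expected B5-Cl7 to be stretched well beyond its normal length at that point, and it expected C8-B5 to be partly formed and still longer than in the product.

Now the calculation, and the orbitals of the separate partners open it. Which pair of frontier orbitals stands nearer? The gap from the HOMO of partner B to the LUMO of partner A at B3LYP-D3(BJ)/def2-SVP, 9.9 eV, is larger than the gap from the HOMO of partner A to the LUMO of partner B at B3LYP-D3(BJ)/def2-SVP, 5.8 eV.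

Where does the charge go on the way up? For this question and the next ones, bond orders are Wiberg bond orders in the IAO basis and charges are IAO charges, at B3LYP-D3(BJ)/def2-SVP. Partner A has given up 0.33 e of charge at the transition state, and partner B has taken up 0.33 e of charge at the transition state. The terminal carbon starts the path with a charge of -0.26 e on C9 at the reactant end of the path, and the transition state has a charge of 0.01 e on C9 at the transition state. The migrating chlorine starts with a charge of -0.04 e on Cl7 at the reactant end of the path, and the transition state has a charge of -0.15 e on Cl7 at the transition state.

How far has the bond between boron and the migrating chlorine stretched? The path opens with B5-Cl7 at 1.75 Å at the reactant end of the path and reaches B5-Cl7 at 1.93 Å at the transition state. The forecast of 2.05 Å for B5-Cl7 was 0.12 Å too long, which counts as a hit.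

And the new bond from boron to carbon? The path closes with C8-B5 at 1.56 Å at the product end of the path, and the optimised transition state has C8-B5 at 1.71 Å at the transition state. The forecast of 1.85 Å for C8-B5 was 0.14 Å too long, which counts as a hit.

What of the new bond to chlorine at the terminal carbon? The saddle point has C9-Cl7 at 2.43 Å, and the path closes with C9-Cl7 at 1.75 Å at the product end of the path.

How far has each bond come at the saddle point, and what does that make of the transition state? C8-B5 has made 68% of its change in bond order at the transition state. B5-Cl7 has made 34% of its change in bond order, and C9-Cl7 has made 24% of its change in bond order. On average the three forming and breaking bonds stand at 42% of their change in bond order. The blind forecast that the transition state would be central holds: this is a central transition state. In the bond orders themselves, the bond order of C8-B5 at the transition state, 0.66, is larger than that of C9-Cl7, 0.25. The carbon-carbon bond of the alkyne shows up as C8-C9 with a bond order of 2.16 at the transition state.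

Does anything lie between the two ends of the path? The path runs in two stages through a single transition state, with no minimum between them. Along the path C8-B5 changes before C9-Cl7, and along the path C9-Cl7 and B5-Cl7 change together.

What remains is the energy of the step. Unless something else is named, an energy here is an electronic energy at ωB97M-V/def2-TZVP on geometries from B3LYP-D3(BJ)/def2-SVP in the gas phase, and a barrier is counted from the complex of the two partners. For the whole step the calculation has a reaction energy in electronic energy between the minima at the two ends of the path at ωB97M-V/def2-TZVP//B3LYP-D3(BJ)/def2-SVP in the gas phase that comes to -9.6 kcal/mol. The climb to the transition state comes out as a 22.3 kcal/mol barrier in electronic energy above the complex of the two partners at ωB97M-V/def2-TZVP//B3LYP-D3(BJ)/def2-SVP in the gas phase. The blind forecast of 11.0 kcal/mol for the barrier in electronic energy above the complex of the two partners at ωB97M-V/def2-TZVP//B3LYP-D3(BJ)/def2-SVP in the gas phase was 11.3 kcal/mol too low.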